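Start with what is drawn: `CC(=O)Oc1ccc([C:5]#[N+:7][S-:6])cc1.[CH:4]#[CH:8]>>CC(=O)Oc1ccc(-[c:5]2[n:7][s:6][cH:8][cH:4]2)cc1`. C5 carries the benzene ring, and an acetate ester group sits on the ring position opposite. C5 is joined to N7, which bears a formal positive charge, and N7 to S6, which bears a formal negative one. On the other partner, C4 and C8 each carry one hydrogen and no other group. Two bonds form, C5-C4 and S6-C8.

The step drawn here, read from left to right, is a 1,3-dipolar cycloaddition of a nitrile sulfide to an alkyne.

Before anyone quotes a barrier for this step, three things have to be known. What kind of energy is meant? Counted from where? And how far does the number move when either choice changes? A convention comes first: barriers are counted from the separated molecules; unless something else is named they are given in electronic energy, in the gas phase, at ωB97M-V/def2-TZVP//B3LYP-D3(BJ)/def2-SVP. On that footing the step has a barrier of 10.3 kcal/mol in electronic energy above the separated molecules at ωB97M-V/def2-TZVP//B3LYP-D3(BJ)/def2-SVP in the gas phase.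

A sceptic asks at once what this bare figure leaves out. Zero-point energy is the energy of vibration that a molecule keeps even in its lowest vibrational state. With that term the step has a barrier of 11.0 kcal/mol in electronic energy with zero-point energy above the separated molecules at ωB97M-V/def2-TZVP//B3LYP-D3(BJ)/def2-SVP in the gas phase. What about enthalpy? The calculation brings a barrier of 10.3 kcal/mol in enthalpy above the separated molecules at ωB97M-V/def2-TZVP//B3LYP-D3(BJ)/def2-SVP in the gas phase. And free energy? Here the step has a barrier of 20.7 kcal/mol in free energy (harmonic, 1 atm) above the separated molecules at ωB97M-V/def2-TZVP//B3LYP-D3(BJ)/def2-SVP in the gas phase. How much hangs on the treatment of the low modes? The answer is a barrier of 21.1 kcal/mol in free energy (low modes after Grimme, 1 atm) above the separated molecules at ωB97M-V/def2-TZVP//B3LYP-D3(BJ)/def2-SVP in the gas phase. The standard state is the remaining choice, and it brings a barrier of 18.9 kcal/mol in free energy (harmonic, 1 M) above the separated molecules at ωB97M-V/def2-TZVP//B3LYP-D3(BJ)/def2-SVP in the gas phase. With both changes applied, the step has a barrier of 19.2 kcal/mol in free energy (low modes after Grimme, 1 M) above the separated molecules at ωB97M-V/def2-TZVP//B3LYP-D3(BJ)/def2-SVP in the gas phase.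

Every count up to here began at the separated molecules. Is that the only place to begin? The two partners also form a complex, and from that minimum the same saddle point has a barrier of 15.3 kcal/mol in electronic energy above the complex of the two partners at ωB97M-V/def2-TZVP//B3LYP-D3(BJ)/def2-SVP in the gas phase. The free-energy count from the complex comes out as a barrier of 17.4 kcal/mol in free energy (harmonic, 1 atm) above the complex of the two partners at ωB97M-V/def2-TZVP//B3LYP-D3(BJ)/def2-SVP in the gas phase. How far apart do the two zeros lie? Counted from the complex of the two partners the barrier in electronic energy at B3LYP-D3(BJ)/def2-SVP in the gas phase is 6.3 kcal/mol higher than counted from the separated molecules. Keep basis-set superposition in mind: with a double-zeta basis, partners that sit close use each other's basis functions, so the complex and the saddle point both come out a few kcal/mol too low relative to the separated molecules.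

Where does the step lead? The path has a reaction energy of -83.3 kcal/mol in electronic energy between the minima at the two ends of the path at ωB97M-V/def2-TZVP//B3LYP-D3(BJ)/def2-SVP in the gas phase. The step shows a reaction energy of -76.2 kcal/mol in electronic energy between the minima at the two ends of the path at B3LYP-D3(BJ)/def2-SVP in the gas phase.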